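What sits on the reacting atoms? The reactant `[H]/N=[C:1](/C/[CH:6]=[C:2](\C)O)[NH:3]O` answers that from the drawing alone. C1 carries an imine nitrogen, the hydroxylamino nitrogen N3 and a methylene group. That methylene group is bonded to C6, an alkene carbon with one hydrogen. C6 is double-bonded to C2, which bears a methyl group and a hydroxyl group. N3 itself holds one hydrogen and a hydroxyl group.

What has to change to give the product `[H]/N=[C:1]1/C[CH:6]1[C:2](C)(O)[NH:3]O`? C1-C6 forms, and with the methylene group between these two carbons a three-membered ring closes. N3-C2 forms. N3-C1 breaks. C2-C6 drops to a single bond. The four reacting atoms C1, C6, C2 and N3 make up a ring of four at the saddle point.

What would one say without any number? The forecaster reasoned that building the small ring has a price that is paid at the transition state. It reasoned that the carbon-carbon double bond and the conjugation of the amidine would both be given up. The forecaster thought that the migrating nitrogen would be poorly placed to reach C2 while still partly held by C1. It expected some help from the hydroxyl group on C2, from the imine nitrogen on C1 and from the hydroxyl group on N3, but it judged that this help would not remove the cost. On the geometry, the forecaster argued that C1 would be steadied as an imine-like carbon once N3 loosens. The forecaster expected N3-C1 to be stretched and C1-C6 to be only partly made.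

How long are the three bonds at the saddle point? The calculation gives lengths of 1.86 Å for C1-C6 and 1.57 Å for N3-C2 and 1.74 Å for N3-C1 at the transition state. On the new carbon-carbon bond, the forecast of 2.10 Å for C1-C6 came out 0.24 Å too long. On the carbon-nitrogen bond that is given up, the forecast of 2.00 Å for N3-C1 came out 0.26 Å too long.

Lengths of unlike bonds are hard to set against each other, and a common scale is needed. For that scale, the charges are IAO charges and the bond orders are of Wiberg's kind, in the IAO basis, at B3LYP-D3(BJ)/def2-SVP on the data set's geometries. On how far each bond has come: C1-C6 has made 52% of its change in bond order at the transition state, N3-C2 has made 84% of its change in bond order, and N3-C1 has made 45% of its change in bond order. Which bond stands out among the three? The calculation finds that at the transition state, N3-C2 is further along than C1-C6, and that at the transition state, N3-C2 is further along than N3-C1. On the pair that was asked about: the blind forecast that N3-C1 would be further along than C1-C6 at the transition state has the numbers leaning against it: they put C1-C6 ahead, though not by enough on every measure for a firm call. What has become of the former double bond? The calculation gives a bond order of 1.04 for C2-C6 at the transition state. Which side does the saddle point look like? By these shares, this is a late transition state.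

Where does the charge sit in the four-membered ring? The calculation shows C6 with a charge of -0.35 e at the transition state and C2 with a charge of 0.32 e.

Only now the energies, and what has to be known about them beforehand is their convention: the level is B3LYP-D3/TZVP in the gas phase and the energies are given in electronic energy, unless something else is named; a barrier is counted from the reactant as the data set optimised it on its own. The energies are the RGD1 data set's own, at B3LYP-D3/TZVP; the set assigned the saddle point to this reaction with a trained classifier and reports no path followed from it at a DFT level; bond orders and charges are ours, at B3LYP-D3(BJ)/def2-SVP on the data set's geometries.

How high is the climb? The calculation gives a 74.0 kcal/mol barrier in electronic energy at B3LYP-D3/TZVP in the gas phase (above the reactant as the data set optimised it on its own). Held against that number, the blind forecast of 50.0 kcal/mol for the barrier in electronic energy at B3LYP-D3/TZVP in the gas phase (above the reactant as the data set optimised it on its own) came out 24.0 kcal/mol too low. How do the two sides compare? The calculation gives a reaction energy of 23.4 kcal/mol in electronic energy at B3LYP-D3/TZVP in the gas phase (between the molecules of the two sides, each as the data set optimised it on its own). And the way back? For the back reaction the calculation gives a reverse barrier of 50.7 kcal/mol in electronic energy at B3LYP-D3/TZVP in the gas phase (above the product as the data set optimised it on its own).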